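Reading `Fc1cccc([C:9]#[N+:4][O-:3])c1.COC(=O)[C:1]#[C:8]C(F)(F)F>>COC(=O)[c:1]1[c:9](-c2cccc(F)c2)[n:4][o:3][c:8]1C(F)(F)F` by its labels, two bonds have to be made, C9-C1 and O3-C8, and none has to be broken outright. The step drawn here, read from left to right, is a 1,3-dipolar cycloaddition of a nitrile oxide to an alkyne.

The nitrile oxide is the left-hand molecule. Its three reacting atoms run in a chain from C9 through N4 to O3. C9 is joined to N4 by a triple bond and carries a benzene ring, with a fluorine meta to the point of attachment. N4 carries the formal positive charge. O3 sits on a single bond to N4 and carries the formal negative charge.

The alkyne is the right-hand molecule, and neither end of its triple bond has a hydrogen. C1 carries a methyl ester group, attached through the carbonyl carbon, and C8 carries a trifluoromethyl group. The two ends of the triple bond therefore bear different groups, and the labels say how the partners pair up: C9 bonds to C1, the ester end, and O3 bonds to C8, the trifluoromethyl end.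

Two triple bonds are given up in the drawing. With the new ring written in alternating bonds, C9-N4 drops to a double bond, and C1-C8 drops to a double bond as well. N4-O3 is drawn single on both sides.

New in the product is a neutral five-membered ring of C9, N4, O3, C8 and C1, with the formal charges gone. C9 now bears the fluorinated benzene ring, C1 the ester and C8 the trifluoromethyl group, while N4 and O3 bear no substituent.

Counted from the separated molecules: electronic energies, gas phase, geometries from B3LYP-D3(BJ)/def2-SVP throughout. The barrier of this step: 14.1 kcal/mol at B3LYP/def2-SVP; 4.2 kcal/mol at B3LYP-D3(BJ)/def2-SVP; the move, -9.9 kcal/mol. In its class, 111 steps computed alike, the same change comes to -6.8 kcal/mol in the median and to between -8.5 kcal/mol and -5.2 kcal/mol in eight of ten: this step lies under the lower end of that span. Add the class's median to a barrier at B3LYP/def2-SVP: in eight of ten or more of these steps the sum lay within 1.7 kcal/mol of the barrier at B3LYP-D3(BJ)/def2-SVP; on a next step of the class allow for as much. For this step the sum is 7.3 kcal/mol and the barrier at B3LYP-D3(BJ)/def2-SVP 4.2 kcal/mol: 3.1 kcal/mol apart, outside the allowance; with nothing added the two barriers lie 9.9 kcal/mol apart; this step is one of the 111 steps counted.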